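`C[N+:4](C)([O-:1])[CH2:3][CH2:8]CCl>>C[N:4](C)[OH:1].ClC[CH:8]=[CH2:3]`

Of the atoms in the amine oxide group and the chain beside it, whose charge turns more negative than any other on the way to the transition state?

The starting material `C[N+:4](C)([O-:1])[CH2:3][CH2:8]CCl` is an amine oxide with two methyl groups and a chloropropyl chain on a formally positive nitrogen, and a formally negative oxygen next to it. It splits into the hydroxylamine `C[N:4](C)[OH:1]` and the allyl chloride `ClC[CH:8]=[CH2:3]`. H8-O1 forms, while H8-C8 and C3-N4 break. On the product side, where the path ends, the product molecules lie side by side in one complex.

Atom by atom, the IAO charge, at B3LYP-D3(BJ)/def2-SVP, in e at the reactant end of the path, then at the transition state, then at the product end: H8 0.14, 0.25, 0.34; C8 -0.23, -0.31, -0.12; C3 -0.15, -0.18, -0.29; N4 0.28, 0.14, -0.09; O1 -0.72, -0.49, -0.48. N4 is the nitrogen that holds both methyl groups, the oxygen and the chain methylene C3, and among the named atoms N4 has become more negative by 0.14 e on the way to the transition state, more than any other. O1 is the oxide oxygen, bonded to that nitrogen alone in the starting material, and among the named atoms O1 has become more positive by 0.23 e on the way to the transition state, more than any other. By the transition state about half of the shift in charge on the named atoms has taken place.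

The Wiberg bond orders (IAO basis, at B3LYP-D3(BJ)/def2-SVP) of the bonds that change, again at the reactant end of the path, the transition state and the product end: H8-O1 0.00, 0.46, 0.83; H8-C8 0.93, 0.42, 0.02; C3-N4 0.90, 0.48, 0.00; C8-C3 1.02, 1.32, 1.93. A synchronicity of 1 would mean that the bonds that form or break (H8-O1, H8-C8 and C3-N4) have all gone through the same share of their change in bond order at the transition state; it is 0.95, and the bonds that only change their order are not counted in it.

For this transfer of H8 from the chain carbon to the oxide oxygen, the calculation gives a barrier of 25.3 kcal/mol in electronic energy above the reactant at its lowest located minimum at ωB97M-V/def2-TZVP//B3LYP-D3(BJ)/def2-SVP in the gas phase.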